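`O=[C:1]=[CH:4]/[CH:5]=[CH:2]\[CH:7]=[CH:6]\c1ccccn1`

How long is the new bond between C1 and C6 at the saddle point, and how high does the path climb to reach it?

The step as drawn: `O=[C:1]=[CH:4]/[CH:5]=[CH:2]\[CH:7]=[CH:6]\c1ccccn1>>O=[C:1]1[CH:4]=[CH:5][CH:2]=[CH:7][C@@H:6]1c1ccccn1`.

As drawn, from left to right, this step is a six-electron ring closure of a dienylketene to a cyclohexa-2,4-dienone.

Reading the left side: it is an open chain. C1 carries the oxygen and is double-bonded to C4. C4 is single-bonded to C5, C5 is double-bonded to C2, C2 is single-bonded to C7, and C7 is double-bonded to C6. A pyridine ring sits directly on C6, joined through the carbon next to its nitrogen.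

The right side is a six-membered ring. In it, C1 is a ketone carbon, and C6 holds a hydrogen and the pyridine ring.

Bookkeeping: one bond forms, C1-C6, and no bond breaks as drawn. C4-C5 and C2-C7 each rise to a double bond. C1-C4, C5-C2 and C7-C6 each drop to a single bond.

Now the saddle point. How long is the new bond there? The calculation has C1-C6 at 2.23 Å at the transition state, against C1-C6 at 1.55 Å at the product end of the path.

Before going on to how far each bond has moved: bond orders are Wiberg bond orders in the IAO basis and charges are IAO charges, at B3LYP-D3(BJ)/def2-SVP.

The new bond shows C1-C6 with a bond order of 0.27 at the transition state. Put as progress, C1-C6 has covered 27% of the way to its product bond order.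

What about the chain bonds at that point? The pair bound for double bonds carry C4-C5 with a bond order of 1.31 and C2-C7 with a bond order of 1.32. The three bound for single bonds carry C1-C4 with a bond order of 1.44, C5-C2 with a bond order of 1.51 and C7-C6 with a bond order of 1.47.

What charge do the two meeting ends carry, and does it shift on the way up? One end has a charge of 0.44 e on C1 at the reactant end of the path and a charge of 0.39 e on C1 at the transition state. The other has a charge of -0.16 e on C6 at the reactant end of the path and a charge of -0.19 e on C6 at the transition state.

Where does this point lie on the path? The saddle point is early, and along the path the bonds change in one stage.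

Now the energies: the level is ωB97M-V/def2-TZVP//B3LYP-D3(BJ)/def2-SVP in the gas phase and the energies are given in electronic energy, unless something else is named; a barrier is counted from the reactant at its lowest located minimum.

How high is the climb? The computed path has a 13.2 kcal/mol barrier in electronic energy above the reactant at its lowest located minimum at ωB97M-V/def2-TZVP//B3LYP-D3(BJ)/def2-SVP in the gas phase.

Where does the step end? Closing the ring comes with a reaction energy in electronic energy between the separate, relaxed molecules of the two sides at ωB97M-V/def2-TZVP//B3LYP-D3(BJ)/def2-SVP in the gas phase that comes to -19.9 kcal/mol.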